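`O=[N+]([O-])c1cccc([C@H:7]2[CH:9]=[CH:1][CH2:8][S@:4](=O)[O:5]2)c1>>O=[N+]([O-])c1cccc(/[CH:7]=[CH:9]/[CH:1]=[CH2:8])c1.O=[S:4]=[O:5]`

`O=[S@:4]1[CH2:8][CH:1]=[CH:9][C@H:7](Cc2ccccc2)[O:5]1>>O=[S:4]=[O:5].c1ccc(C/[CH:7]=[CH:9]/[CH:1]=[CH2:8])cc1`

As drawn, from left to right, either reaction is a retro-hetero-Diels-Alder loss of sulfur dioxide from a sultine to a diene.

One group is swapped between the two structures, the one on C7. The 3-nitrophenyl member has an aromatic ring bonded straight to C7, with the nitro group on the ring position meta to that link. The benzyl member has a methylene carbon on C7, and that carbon carries an unsubstituted phenyl ring. The rest of the drawing is the same in both members, and these notes take them as one from here on.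

Each reactant is a six-membered ring running C7, C9, C1, C8, S4, O5 and back to C7. C9 and C1 share the ring double bond, C8 is a methylene, and S4 carries one exocyclic oxygen beside the ring oxygen O5. Both C7 and S4 are drawn as stereocentres.

Two bonds break: C8-S4 and C7-O5. No bond forms between atoms that start out unbonded. C1-C9 drops to a single bond, C8-C1 rises to a double bond, C9-C7 rises to a double bond, and O5-S4 rises to a double bond. The changed group therefore sits directly on an atom that loses a bond, C7.

The products are sulfur dioxide, built from S4, O5 and the exocyclic oxygen, and an open-chain diene running C7, C9, C1, C8. The diene is drawn trans about C9-C7, has C8 as its terminal methylene, and keeps the group on C7.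

Both kinds of energy rest on the geometries computed at B3LYP-D3(BJ)/def2-SVP, and the harmonic frequencies are computed there too; a gap is called only where it is larger than 1.0 kcal/mol; the numbers compared are barriers at B3LYP-D3(BJ)/def2-SVP in the gas phase; the zero of both barriers is the reactant at its lowest located minimum; the zero-point-corrected energy is the electronic energy plus the zero-point energy of the harmonic vibrations.

In electronic energy the calculation gives 15.9 kcal/mol for the 3-nitrophenyl member and 18.7 kcal/mol for the benzyl member, a gap of 2.8 kcal/mol with the 3-nitrophenyl member as the lower.

The 3-nitrophenyl member comes to a barrier of 14.6 kcal/mol in the zero-point-corrected energy, the benzyl member to one of 16.9 kcal/mol; the gap is 2.3 kcal/mol, and the lower barrier is the 3-nitrophenyl member's.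

The barriers move by -1.3 kcal/mol for the 3-nitrophenyl member and by -1.8 kcal/mol for the benzyl member between electronic energy and the zero-point-corrected energy; taken as the benzyl member's barrier less the 3-nitrophenyl member's, the gap is +2.8 kcal/mol in electronic energy and +2.3 kcal/mol in the zero-point-corrected energy, a move of 0.5 kcal/mol.

With 289 pairs of 249 reactions of this class counted, a barrier's move has a median size of 1.7 kcal/mol, a gap's move one of 0.1 kcal/mol, and eight of ten gaps move by no more than 0.2 kcal/mol; the order that is called in electronic energy, in 148 pairs, stands in the zero-point-corrected energy in 146, is turned round in none and is too close to call in 2; the count takes in this pair too.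

For a further pair of this class, the gap in electronic energy carries over to the zero-point-corrected energy as it is, within 0.2 kcal/mol in eight cases of ten; against a gap's 0.1 kcal/mol, a barrier's own median move is 1.7 kcal/mol: twice as much or more; the 0.2 kcal/mol comes from the spread of the gaps' moves and says nothing of the error of the harmonic treatment.

For this pair the gap's move is 0.5 kcal/mol: beyond the 0.2 kcal/mol that covers eight cases of ten; the 3-nitrophenyl member has the lower barrier in electronic energy and in the zero-point-corrected energy alike: the order holds.

How often such an estimate holds was counted on some computed cases of the class; for further cases it may hold less often.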